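Start with what sits on the reacting atoms in `C1CC1[N+:1](=[CH2:9])[O-:6].O=C[CH:2]=[CH2:4]>>O=C[C@@H:2]1[CH2:9][N:1](C2CC2)[O:6][CH2:4]1`. N1 carries a cyclopropyl ring, C9 is a bare methylene end, and O6 bears the negative charge. On the other partner, C2 carries the formyl group and C4 is a bare methylene end. Two bonds form, C9-C2 and O6-C4, and a ring of five atoms closes. C9-N1 drops to a single bond, and so does C2-C4.

The step drawn here, read from left to right, is a 1,3-dipolar cycloaddition of a nitrone to an alkene.

The transition state in question is the exo one, s-trans at the carbonyl group on C2.

The forecaster pictured a reactive nitrone with an open methylene end. It reasoned that the aldehyde group would lower the empty orbital of the alkene. The forecaster reasoned that two new sigma bonds would replace two pi bonds and that the step would run strongly downhill. It expected the lost conjugation in both partners to cost some of that gain.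

How high is the climb to the saddle point? For the energies, what follows is electronic energy at ωB97M-V/def2-TZVP on geometries from B3LYP-D3(BJ)/def2-SVP in the gas phase, with each barrier counted from the separated molecules, wherever nothing else is named. The calculation finds a 9.4 kcal/mol barrier at ωB97M-V/def2-TZVP//B3LYP-D3(BJ)/def2-SVP in the gas phase, in electronic energy, above the separated molecules. The blind forecast of 13.0 kcal/mol for the barrier in electronic energy above the separated molecules at ωB97M-V/def2-TZVP//B3LYP-D3(BJ)/def2-SVP in the gas phase came out 3.6 kcal/mol too high.

That figure is only the bare electronic one. Zero-point energy comes next, with an 11.2 kcal/mol barrier at ωB97M-V/def2-TZVP//B3LYP-D3(BJ)/def2-SVP in the gas phase, in electronic energy with zero-point energy, above the separated molecules. The enthalpy of activation is the difference in enthalpy between the transition state and the starting molecules, with zero-point and thermal terms included. Enthalpy gives a 10.4 kcal/mol barrier at ωB97M-V/def2-TZVP//B3LYP-D3(BJ)/def2-SVP in the gas phase, in enthalpy, above the separated molecules. The harmonic free energy comes to a 23.5 kcal/mol barrier at ωB97M-V/def2-TZVP//B3LYP-D3(BJ)/def2-SVP in the gas phase, in free energy (harmonic, 1 atm), above the separated molecules. The other treatment of the low modes gives a 24.1 kcal/mol barrier at ωB97M-V/def2-TZVP//B3LYP-D3(BJ)/def2-SVP in the gas phase, in free energy (low modes after Grimme, 1 atm), above the separated molecules. The molar standard state with plain harmonic modes gives a 21.6 kcal/mol barrier at ωB97M-V/def2-TZVP//B3LYP-D3(BJ)/def2-SVP in the gas phase, in free energy (harmonic, 1 M), above the separated molecules. With the treated low modes, that standard state gives a 22.2 kcal/mol barrier at ωB97M-V/def2-TZVP//B3LYP-D3(BJ)/def2-SVP in the gas phase, in free energy (low modes after Grimme, 1 M), above the separated molecules.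

Now keep the structures and change the method. Side by side, on the geometries optimised at B3LYP-D3(BJ)/def2-SVP, the saddle point's and those of the minima on both sides, the barrier in electronic energy above the separated molecules in the gas phase comes to 5.3 kcal/mol at B3LYP-D3(BJ)/def2-SVP, 5.8 kcal/mol at M06-2X/6-31G(d), 10.8 kcal/mol at ωB97X-D/def2-TZVP and 9.4 kcal/mol at ωB97M-V/def2-TZVP. Two comparisons with the geometry's own level come next. With B3LYP-D3(BJ)/def2-SVP as the reference, M06-2X/6-31G(d)//B3LYP-D3(BJ)/def2-SVP moves the barrier, counted from the separated molecules, by no more than 0.5 kcal/mol, in electronic energy in the gas phase: the two values count as about the same. In the second, with B3LYP-D3(BJ)/def2-SVP as the reference, ωB97X-D/def2-TZVP//B3LYP-D3(BJ)/def2-SVP gives a barrier, counted from the separated molecules, that is 5.5 kcal/mol higher, in electronic energy in the gas phase.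

Continuum solvent comes last. At B3LYP-D3(BJ)/def2-SVP, in electronic energy, a conductor-like polarizable continuum model of acetonitrile in place of the gas phase raises the barrier, counted from the separated molecules, by 1.7 kcal/mol. A second model of that solvent gives a further figure: at B3LYP-D3(BJ)/def2-SVP, in electronic energy, the SMD (solvation model based on density) continuum model of acetonitrile in place of the gas phase moves the barrier, counted from the separated molecules, by 0.6 kcal/mol: the two values count as about the same. Then comes the other solvent. At B3LYP-D3(BJ)/def2-SVP, in electronic energy, a conductor-like polarizable continuum model of toluene in place of the gas phase moves the barrier, counted from the separated molecules, by 0.8 kcal/mol: the two values count as about the same. Its second model closes the comparison: at B3LYP-D3(BJ)/def2-SVP, in electronic energy, the SMD (solvation model based on density) continuum model of toluene in place of the gas phase moves the barrier, counted from the separated molecules, by 0.4 kcal/mol: the two values count as about the same.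

The step ends in the ring `O=C[C@H]1CON(C2CC2)C1`. The path closes with a reaction energy of -23.0 kcal/mol at ωB97M-V/def2-TZVP//B3LYP-D3(BJ)/def2-SVP in the gas phase, in electronic energy, between the minima at the two ends of the path. The geometry's own level has a reaction energy of -17.0 kcal/mol at B3LYP-D3(BJ)/def2-SVP in the gas phase, in electronic energy, between the minima at the two ends of the path. The separated molecules have a reaction energy of -31.7 kcal/mol at ωB97M-V/def2-TZVP//B3LYP-D3(BJ)/def2-SVP in the gas phase, in electronic energy, between the separate, relaxed molecules of the two sides. The blind forecast of -33.0 kcal/mol for the reaction energy in electronic energy between the separate, relaxed molecules of the two sides at ωB97M-V/def2-TZVP//B3LYP-D3(BJ)/def2-SVP in the gas phase came out 1.3 kcal/mol too low, which counts as a hit.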